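Which number is "the barrier" of this step, when I find several for one saddle point?

Two bonds have to be made in `O=C1CC/[N+:7](=[CH:9]\c2ccc(Br)cc2)[N-:4]1.[CH2:8]=[O:3]>>O=C1CC[N:7]2[C@H:9](c3ccc(Br)cc3)[CH2:8][O:3][N:4]12`: C9-C8 and N4-O3. Of the double bonds drawn, C9-N7 drops to a single bond, and C8-O3 drops to a single bond. N7 carries the formal positive charge and N4 the formal negative charge. C9 bears the bromophenyl group and one hydrogen, and C8 and O3 are the two atoms of the carbonyl group. On the right, both formal charges are gone, and a second five-membered ring stands fused to the first.

As drawn, from left to right, this step is a 1,3-dipolar cycloaddition of an azomethine imine to a carbonyl group. This way round is one of two ways in which these two partners could add; calculation alone does not settle which way such partners take in an experiment.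

Now the questions. How high is the saddle point above the two starting molecules? Does that height stay the same from one kind of energy to the next? And where does the step end up?

Any answer needs a convention. Let us fix the setting, unless another is named: electronic energy, ωB97M-V/def2-TZVP//B3LYP-D3(BJ)/def2-SVP, the gas phase, with a barrier measured from the separated molecules. In that setting the calculation gives a barrier of 16.1 kcal/mol at ωB97M-V/def2-TZVP//B3LYP-D3(BJ)/def2-SVP in the gas phase, in electronic energy, above the separated molecules. This is the bare number, with vibrations left out of it.

Vibrations come in next, and the saddle point then carries a barrier of 18.7 kcal/mol at ωB97M-V/def2-TZVP//B3LYP-D3(BJ)/def2-SVP in the gas phase, in electronic energy with zero-point energy, above the separated molecules. Enthalpy is the next kind, with a barrier of 17.4 kcal/mol at ωB97M-V/def2-TZVP//B3LYP-D3(BJ)/def2-SVP in the gas phase, in enthalpy, above the separated molecules. Free energy is the next rung, and the same saddle point shows a barrier of 31.0 kcal/mol at ωB97M-V/def2-TZVP//B3LYP-D3(BJ)/def2-SVP in the gas phase, in free energy (harmonic, 1 atm), above the separated molecules.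

This free energy treats every vibration as harmonic, and a second treatment exists. The treatment of low modes after Grimme gives each vibration an entropy between that of a harmonic oscillator and that of a free rotor, closer to the rotor the softer the vibration, while zero-point energy and enthalpy stay harmonic. With it the saddle point shows a barrier of 30.9 kcal/mol at ωB97M-V/def2-TZVP//B3LYP-D3(BJ)/def2-SVP in the gas phase, in free energy (low modes after Grimme, 1 atm), above the separated molecules.

The last choice is the standard state, and one more pair of numbers belongs to it. The harmonic treatment has a barrier of 29.1 kcal/mol at ωB97M-V/def2-TZVP//B3LYP-D3(BJ)/def2-SVP in the gas phase, in free energy (harmonic, 1 M), above the separated molecules. The Grimme treatment has a barrier of 29.0 kcal/mol at ωB97M-V/def2-TZVP//B3LYP-D3(BJ)/def2-SVP in the gas phase, in free energy (low modes after Grimme, 1 M), above the separated molecules. Each of these belongs to one and the same saddle point.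

That leaves the end of the path. The step has a reaction energy of 21.3 kcal/mol at B3LYP-D3(BJ)/def2-SVP in the gas phase, in electronic energy, between the minima at the two ends of the path. It also has a reaction energy of 12.1 kcal/mol at ωB97M-V/def2-TZVP//B3LYP-D3(BJ)/def2-SVP in the gas phase, in electronic energy, between the minima at the two ends of the path.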